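`COC[N+:9]([B-:6](F)(F)[CH2:1][CH:8]=[CH2:2])=[CH2:7]`

A: Start with the ring of six reacting atoms, B6, C1, C8, C2, C7 and N9, in this step: `COC[N+:9]([B-:6](F)(F)[CH2:1][CH:8]=[CH2:2])=[CH2:7]>>COC[N:9]([B:6](F)F)[CH2:7][CH2:2][CH:8]=[CH2:1]`.

B: Name it as drawn.

A: As drawn, from left to right, this step is a transfer of the allyl group from boron to the imine carbon within the adduct of an allylborane with an imine, over a ring of six, giving an aminoborane.

B: Walk round the ring in the reactant. Which links are there, and where is the gap?

A: B6 is bonded to N9 and to C1, C1 to C8, C8 to C2 by a double bond, and N9 to C7 by a double bond. The one gap lies between C2 and C7. The two fluorines on B6 and the methoxymethyl group on N9 stand outside the ring.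

B: And the drawn changes?

A: C2-C7 forms and C1-B6 breaks. In the same step C2-C8 drops to a single bond, C8-C1 rises to a double bond, and N9-C7 drops to a single bond. The allyl group has left boron through C1 and is now attached to C7 through C2. In the reactant B6 carries a negative and N9 a positive formal charge. In the product neither carries one.

B: Then the open questions. How high is the saddle point of this step? Does that height stay one number when the method of calculation changes? And what happens when a surrounding medium enters?

A: Fix the convention for the energies: unless the sentence names something else, read every energy as electronic energy at ωB97M-V/def2-TZVP on geometries from B3LYP-D3(BJ)/def2-SVP in the gas phase and every barrier as measured from the reactant at its lowest located minimum. This step's numbers are for its boat transition state.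

B: How high, then?

A: The calculation finds a barrier of 15.3 kcal/mol at ωB97M-V/def2-TZVP//B3LYP-D3(BJ)/def2-SVP in the gas phase, in electronic energy, above the reactant at its lowest located minimum.

B: Keep the geometries and change the method. What comes out?

A: With the saddle point and the minima on both sides kept as optimised at B3LYP-D3(BJ)/def2-SVP, the barrier in electronic energy above the reactant at its lowest located minimum in the gas phase comes to 11.2 kcal/mol at B3LYP-D3(BJ)/def2-SVP, 11.1 kcal/mol at B3LYP-D3(BJ)/6-31G(d), 12.4 kcal/mol at B3LYP-D3(BJ)/def2-TZVP, 14.1 kcal/mol at ωB97X-D/def2-SVP and 15.3 kcal/mol at ωB97M-V/def2-TZVP.

B: Take each against the method that produced the geometries.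

A: One at a time. Set against B3LYP-D3(BJ)/def2-SVP, B3LYP-D3(BJ)/6-31G(d)//B3LYP-D3(BJ)/def2-SVP moves the barrier, counted from the reactant at its lowest located minimum, by 0.1 kcal/mol: the two values count as about the same; both barriers are in electronic energy in the gas phase. Next, set against B3LYP-D3(BJ)/def2-SVP, B3LYP-D3(BJ)/def2-TZVP//B3LYP-D3(BJ)/def2-SVP raises the barrier, counted from the reactant at its lowest located minimum, by 1.2 kcal/mol; both barriers are in electronic energy in the gas phase. Then, set against B3LYP-D3(BJ)/def2-SVP, ωB97X-D/def2-SVP//B3LYP-D3(BJ)/def2-SVP raises the barrier, counted from the reactant at its lowest located minimum, by 2.9 kcal/mol; both barriers are in electronic energy in the gas phase.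

B: Now the surrounding medium. How does the saddle point respond to a continuum?

A: The calculation has four such cases. First, at B3LYP-D3(BJ)/def2-SVP, in electronic energy, a conductor-like polarizable continuum model of acetonitrile in place of the gas phase raises the barrier, counted from the reactant at its lowest located minimum, by 2.2 kcal/mol. Second, at B3LYP-D3(BJ)/def2-SVP, in electronic energy, the SMD (solvation model based on density) continuum model of acetonitrile in place of the gas phase raises the barrier, counted from the reactant at its lowest located minimum, by 2.4 kcal/mol. Third, at B3LYP-D3(BJ)/def2-SVP, in electronic energy, a conductor-like polarizable continuum model of toluene in place of the gas phase raises the barrier, counted from the reactant at its lowest located minimum, by 1.3 kcal/mol. Fourth, at B3LYP-D3(BJ)/def2-SVP, in electronic energy, the SMD (solvation model based on density) continuum model of toluene in place of the gas phase raises the barrier, counted from the reactant at its lowest located minimum, by 1.1 kcal/mol.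

B: Where does the step lead?

A: The step has a reaction energy of -28.0 kcal/mol at B3LYP-D3(BJ)/def2-SVP in the gas phase, in electronic energy, between the minima at the two ends of the path. The path has a reaction energy of -28.7 kcal/mol at ωB97M-V/def2-TZVP//B3LYP-D3(BJ)/def2-SVP in the gas phase, in electronic energy, between the minima at the two ends of the path.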